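`Fc1ccccc1[C:9]#[N+:7][S-:3].COC(=O)[CH:8]=[CH2:6]`

The question is how high the barrier of this step is, and what that number means once its kind of energy and its starting point are named.

In the structures, C9 carries a fluorophenyl group and a triple bond to N7. N7 bears a formal positive charge and is joined to S3, which bears a formal negative charge. On the other partner, C8 carries the ester group, and C6 is the methylene end of the double bond. The step as drawn is `Fc1ccccc1[C:9]#[N+:7][S-:3].COC(=O)[CH:8]=[CH2:6]>>COC(=O)[C@H:8]1[C:9](c2ccccc2F)=[N:7][S:3][CH2:6]1`. The step drawn here, read from left to right, is a 1,3-dipolar cycloaddition of a nitrile sulfide to an alkene. C9-C8 and S3-C6 form in the same step. C9-N7 drops to a double bond, and C8-C6 drops to a single bond.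

The forecaster reasoned that the ester group would lower the empty orbital of the alkene and speed the addition. The forecaster judged the dipole fragile and high in energy, and it expected a low barrier. The forecaster reasoned that the alkene double bond and the weak dipole would give way to two new single bonds and a stable carbon-nitrogen double bond. It expected a strongly downhill step.

Energies are given in electronic energy at ωB97M-V/def2-TZVP//B3LYP-D3(BJ)/def2-SVP in the gas phase, unless something else is named, and a barrier is counted from the separated molecules. The calculation gives the step a barrier of 3.2 kcal/mol in electronic energy above the separated molecules at ωB97M-V/def2-TZVP//B3LYP-D3(BJ)/def2-SVP in the gas phase. On the height of this saddle point, the blind forecast of 9.0 kcal/mol for the barrier in electronic energy above the separated molecules at ωB97M-V/def2-TZVP//B3LYP-D3(BJ)/def2-SVP in the gas phase lies 5.8 kcal/mol over the calculated value.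

Zero-point energy comes next, with a barrier of 4.1 kcal/mol in electronic energy with zero-point energy above the separated molecules at ωB97M-V/def2-TZVP//B3LYP-D3(BJ)/def2-SVP in the gas phase. Enthalpy brings a barrier of 3.7 kcal/mol in enthalpy above the separated molecules at ωB97M-V/def2-TZVP//B3LYP-D3(BJ)/def2-SVP in the gas phase. Free energy with harmonic modes stands at a barrier of 17.3 kcal/mol in free energy (harmonic, 1 atm) above the separated molecules at ωB97M-V/def2-TZVP//B3LYP-D3(BJ)/def2-SVP in the gas phase. Treating the low modes after Grimme yields a barrier of 18.2 kcal/mol in free energy (low modes after Grimme, 1 atm) above the separated molecules at ωB97M-V/def2-TZVP//B3LYP-D3(BJ)/def2-SVP in the gas phase.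

The standard state of a free energy names the reference concentration at which each dissolved species is counted, here either a fixed gas pressure or a fixed molarity. The harmonic free energy on the molar standard state comes to a barrier of 15.5 kcal/mol in free energy (harmonic, 1 M) above the separated molecules at ωB97M-V/def2-TZVP//B3LYP-D3(BJ)/def2-SVP in the gas phase. With low modes after Grimme on that same state, the step has a barrier of 16.3 kcal/mol in free energy (low modes after Grimme, 1 M) above the separated molecules at ωB97M-V/def2-TZVP//B3LYP-D3(BJ)/def2-SVP in the gas phase.

The count can also start from the complex that the two partners form. From that minimum the step shows a barrier of 10.6 kcal/mol in electronic energy above the complex of the two partners at ωB97M-V/def2-TZVP//B3LYP-D3(BJ)/def2-SVP in the gas phase. Free energy with low modes after Grimme stands there at a barrier of 11.9 kcal/mol in free energy (low modes after Grimme, 1 atm) above the complex of the two partners at ωB97M-V/def2-TZVP//B3LYP-D3(BJ)/def2-SVP in the gas phase. Now the two starting points can be set side by side. Counted from the complex of the two partners the barrier in electronic energy at B3LYP-D3(BJ)/def2-SVP in the gas phase is 10.0 kcal/mol higher than counted from the separated molecules. The depth of the complex is no sharp number here: in a double-zeta basis close partners borrow each other's basis functions, and that lowers both the complex and the transition state by a few kcal/mol against the separated molecules.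

What remains is where the step leads, the ring of the product. The calculation finds a reaction energy of -43.4 kcal/mol in electronic energy between the minima at the two ends of the path at ωB97M-V/def2-TZVP//B3LYP-D3(BJ)/def2-SVP in the gas phase. The path has a reaction energy of -33.3 kcal/mol in electronic energy between the minima at the two ends of the path at B3LYP-D3(BJ)/def2-SVP in the gas phase. The step shows a reaction energy of -50.8 kcal/mol in electronic energy between the separate, relaxed molecules of the two sides at ωB97M-V/def2-TZVP//B3LYP-D3(BJ)/def2-SVP in the gas phase. The blind forecast of -52.0 kcal/mol for the reaction energy in electronic energy between the separate, relaxed molecules of the two sides at ωB97M-V/def2-TZVP//B3LYP-D3(BJ)/def2-SVP in the gas phase lies 1.2 kcal/mol under the calculated value and counts as a hit.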